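`C[Si](C)(C)O[C:5]([CH:8]=[CH2:6])=[CH2:4].FC(F)[CH:9]=[O:2]`

Notes on one step. In the molecule that holds silicon, C5 carries the trimethylsilyloxy group through its oxygen. C5 is double-bonded to C4, a methylene end, and singly bonded to C8, whose double bond runs to the other methylene end, C6. In the other molecule, C9 is the aldehyde carbon: it holds the difluoromethyl group and a hydrogen and is double-bonded to O2.

The step as drawn: `C[Si](C)(C)O[C:5]([CH:8]=[CH2:6])=[CH2:4].FC(F)[CH:9]=[O:2]>>C[Si](C)(C)O[C:5]1=[CH:8][CH2:6][O:2][C@H:9](C(F)F)[CH2:4]1`

Reading across the arrow, C4-C9 forms and C6-O2 forms, so the product has a six-membered ring. C4-C5 drops to a single bond, C8-C6 drops to a single bond, C9-O2 drops to a single bond, and C5-C8 rises to a double bond. The trimethylsilyloxy group stays on C5 and the difluoromethyl group stays on C9.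

As drawn, from left to right, this step is a hetero-Diels-Alder reaction of a diene with a heterodienophile.

The saddle point and the minima on both sides were optimised at B3LYP-D3(BJ)/def2-SVP in the gas phase, and every other level in these notes is a single point on those structures. At the saddle point the reacting atoms form a ring of six atoms, and the transition state is endo, with difluoromethyl as the reference group.

Open questions: how high is the barrier at the geometry's own level, what does each single point give for this saddle point, and how large is each shift?

Unless something else is named, an energy here is an electronic energy at B3LYP-D3(BJ)/def2-SVP in the gas phase and a barrier is counted from the separated molecules. The calculation assigns the step an 8.6 kcal/mol barrier in electronic energy above the separated molecules at B3LYP-D3(BJ)/def2-SVP in the gas phase.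

Now the single points, one basis set after another and then the next functional. The sequence starts with an 11.6 kcal/mol barrier in electronic energy above the separated molecules at ωB97X-D/def2-SVP//B3LYP-D3(BJ)/def2-SVP in the gas phase. Changing the basis set gives a 13.7 kcal/mol barrier in electronic energy above the separated molecules at ωB97X-D/6-311+G(d,p)//B3LYP-D3(BJ)/def2-SVP in the gas phase. Changing both functional and basis set gives a 15.8 kcal/mol barrier in electronic energy above the separated molecules at ωB97M-V/def2-TZVP//B3LYP-D3(BJ)/def2-SVP in the gas phase.

Next, the product side. The geometry's own level has a reaction energy that comes to -34.7 kcal/mol in electronic energy between the separate, relaxed molecules of the two sides at B3LYP-D3(BJ)/def2-SVP in the gas phase. The first single point has a reaction energy that comes to -39.8 kcal/mol in electronic energy between the separate, relaxed molecules of the two sides at ωB97X-D/def2-SVP//B3LYP-D3(BJ)/def2-SVP in the gas phase. With the basis set changed, the step has a reaction energy that comes to -32.2 kcal/mol in electronic energy between the separate, relaxed molecules of the two sides at ωB97X-D/6-311+G(d,p)//B3LYP-D3(BJ)/def2-SVP in the gas phase. The remaining single point has a reaction energy that comes to -32.5 kcal/mol in electronic energy between the separate, relaxed molecules of the two sides at ωB97M-V/def2-TZVP//B3LYP-D3(BJ)/def2-SVP in the gas phase.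

Back to the barrier, with each single point set against the geometry's own level, in the same sequence. In electronic energy in the gas phase, the change from B3LYP-D3(BJ)/def2-SVP to ωB97X-D/def2-SVP//B3LYP-D3(BJ)/def2-SVP raises the barrier, counted from the separated molecules, by 3.0 kcal/mol. For the next basis set, in electronic energy in the gas phase, the change from B3LYP-D3(BJ)/def2-SVP to ωB97X-D/6-311+G(d,p)//B3LYP-D3(BJ)/def2-SVP raises the barrier, counted from the separated molecules, by 5.1 kcal/mol. For the remaining level, in electronic energy in the gas phase, the change from B3LYP-D3(BJ)/def2-SVP to ωB97M-V/def2-TZVP//B3LYP-D3(BJ)/def2-SVP raises the barrier, counted from the separated molecules, by 7.2 kcal/mol.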